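The bonds to be made in `C1C[N+:5]([O-:4])=[CH:7]C1.CCS(=O)(=O)[C:2]#[N:9]>>CCS(=O)(=O)[C:2]1=[N:9][C@@H:7]2CCC[N:5]2[O:4]1` are C7-N9 and O4-C2, and no atom pair is parted in the drawing. As drawn, from left to right, this step is a 1,3-dipolar cycloaddition of a nitrone to a nitrile. The nitrone is cyclic: N5 and C7 are joined by a double bond, and three methylene groups link C7 back to N5 in a ring of five atoms. N5 carries a formal positive charge, and O4, bonded to it, a formal negative charge. C7 bears one hydrogen. The nitrile is ethylsulfonyl cyanide: C2 is bonded to the sulfur of the ethylsulfonyl group and by a triple bond to N9, which carries no other substituent. On the product side, C7-N9 joins the nitrone carbon to the nitrile nitrogen, and O4-C2 joins the nitrone oxygen to the nitrile carbon. C7-N5 drops to a single bond. N9-C2 is drawn as a double bond in the product. The new ring holds O4, C2, N9, C7 and N5, five atoms, and shares the N5-C7 bond with the ring of the nitrone, which makes the product a fused bicycle. Its drawing has no formal charge on N5 or O4. C7 carries N5, N9, a hydrogen and a methylene carbon, and is drawn as a stereocentre of one defined configuration. All energies are electronic energies in the gas phase; reaction energies are differences between the separate, relaxed molecules of the two sides; both levels are run on one set of geometries, from B3LYP-D3(BJ)/def2-SVP. This step's reaction energy is -27.5 kcal/mol at B3LYP/def2-SVP and -34.5 kcal/mol at B3LYP-D3(BJ)/def2-SVP; the shift is -7.0 kcal/mol. For this class (67 counted steps), the median shift is -5.8 kcal/mol and eight of ten fall between -6.9 kcal/mol and -4.8 kcal/mol; this step, one of those counted, lies under that span. On a further step of the class, its reaction energy at B3LYP/def2-SVP less 5.8 kcal/mol stands for the one at B3LYP-D3(BJ)/def2-SVP, allowing 1.1 kcal/mol (how far that span reaches from its median); the margin is on the shift between the two levels alone, not on how accurate either level is. Applied to this step, the rule turns -27.5 kcal/mol into -33.3 kcal/mol (less 5.8 kcal/mol); the value computed at B3LYP-D3(BJ)/def2-SVP is -34.5 kcal/mol, a gap of 1.2 kcal/mol, outside the margin.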